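In `O=[C:8]1[O:4][CH2:6][C@H:5]1Cl>>O=[C:8]=[CH:5]Cl.[O:4]=[CH2:6]` the two bonds to break are C5-C6 and O4-C8, and no pair of atoms unbonded in the reactant becomes bonded. As drawn, from left to right, this step is a [2+2] cycloreversion of a beta-lactone to a ketene and a carbonyl compound. The reactant is a four-membered cyclic ester with one chlorine substituent. C5 carries that chlorine and one hydrogen, and it is the one stereocentre drawn in the molecule. C6 is a methylene carbon. C8 is the carbonyl carbon of the ester, and O4 is the ring oxygen that joins C8 to C6. The product side holds two separate molecules. One is chloroketene, which contains C5 and C8, with C8 carrying two double bonds. The other is formaldehyde, which contains C6 and O4. C5-C8 rises to a double bond, and C6-O4 rises to a double bond. The stereocentre drawn at C5 has no counterpart on the product side. The geometries, the harmonic frequencies and the energies all come from one level, B3LYP-D3(BJ)/def2-SVP in the gas phase; the class is one in which one molecule becomes two; for both reaction energies the reactant side's energy is taken off the product side's: a difference between the separate, relaxed molecules of the two sides; 298.15 K, every species an ideal gas at 1 atm. The electronic reaction energy of this step, 40.7 kcal/mol, becomes 23.4 kcal/mol in free energy: the correction amounts to -17.3 kcal/mol. -13.3 kcal/mol is the entropy term by itself: splitting one molecule into two trades vibration for translation and rotation; zero-point energy and thermal enthalpy make up the other -4.0 kcal/mol of the correction. Leaving the class aside and counting all 8,144 computed steps in which one molecule becomes two, none larger than 24 non-hydrogen atoms, around a median of -15.1 kcal/mol, four in five of the corrections lie from -17.1 kcal/mol to -13.3 kcal/mol; so a step of no known class is estimated by its electronic reaction energy less 15.1 kcal/mol, with 2.0 kcal/mol as the margin. That margin comes from the steps counted, most of which lose a small molecule, and does not hold for every class: many steps that split a molecule take off about 18 kcal/mol. For the 167 steps counted in this class alone the correction has a median of -17.5 kcal/mol and spans -18.4 kcal/mol to -16.9 kcal/mol in four cases of five; this step lies inside that range. On a further step of the class the estimate of the reaction energy in free energy is its electronic reaction energy less 17.5 kcal/mol, give or take 0.9 kcal/mol, as far as that range reaches from the median; both margins are on the correction between the two kinds of energy, neither on the level's own error. For this step the count of molecules alone leads to 25.6 kcal/mol, the calculation to 23.4 kcal/mol: a gap of 2.2 kcal/mol, outside the count's margin of 2.0 kcal/mol. The class's rule on this step: 40.7 kcal/mol less 17.5 kcal/mol gives 23.2 kcal/mol, 0.2 kcal/mol from the computed 23.4 kcal/mol, inside the class's margin of 0.9 kcal/mol; on this step the class's rule is the closer of the two.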